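What is there to go on at the start? One drawn step: `COC(=O)[C@@:5]12[C@H](C)[C@@H]([N+](=O)[O-])[C@@H:7]([CH:4]=[CH:3]1)[O:6][C:2]2=O>>COC(=O)[C:5]1=[CH:3][CH:4]=[CH:7][C@H]([N+](=O)[O-])[C@H]1C.O=[C:2]=[O:6]`. The forecaster thought of a lactone bridge spanning C5 and C7 that would leave as one small molecule. The step drawn here, read from left to right, is a retro-Diels-Alder loss of carbon dioxide from the bicyclic adduct of a 2-pyrone and an alkene.

What can be read off the drawing alone? C5 carries the ester group, C7 stands next to the carbon with the nitro group, and C3 and C4 share the one double bond of the six-membered carbon ring. C5-C2 and C7-O6 break, and C2 and O6 go off as carbon dioxide. C3-C4 drops to a single bond, while C5-C3 and C4-C7 each rise to a double bond, so the ring ends as a diene, and O6-C2 also rises to a double bond.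

What would the two breaking bonds do? The forecaster argued that they were unequal. It reasoned that the ester group on C5 could take up negative charge as C5-C2 stretched. The new double bond to C3 should also conjugate with that ester. It argued that stretching C7-O6 would leave an electron deficiency beside the nitro group. The forecaster concluded that C5-C2 would be the longer of the two bonds at the transition state. It judged that the step would release much free energy because a very stable small molecule and a conjugated diene would form. It reasoned that the transition state should therefore lie near the middle of the path. It expected two bonds breaking at once to make the barrier high, and it expected the ester on C5 to lower the barrier somewhat.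

What has to be known next is each bond's length at the transition state, and the length it starts from. The carbon-carbon side of the bridge starts with C5-C2 measuring 1.54 Å at the reactant end of the path and reaches C5-C2 measuring 1.82 Å at the transition state. The forecast of 2.25 Å for C5-C2 is 0.43 Å longer than the calculated value. The oxygen side needs the same check. It starts with C7-O6 measuring 1.45 Å at the reactant end of the path and reaches C7-O6 measuring 2.12 Å at the transition state. The forecast of 2.05 Å for C7-O6 is 0.07 Å shorter than the calculated value and counts as a hit. The guess that C5-C2 would be the longer of the two bonds at the transition state does not hold.

Is this one structure a saddle point? The optimised geometry has a single imaginary frequency of 534i cm-1. How do the two bonds share that motion? C5-C2 makes up 66% of the stretching of the two breaking bonds in the imaginary mode, and C7-O6 makes up 34% of the stretching of the two breaking bonds in the imaginary mode.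

How far has each bond come? That question needs a scale, and by bond order is meant the Wiberg bond order in the IAO basis, by charge the IAO charge, at B3LYP-D3(BJ)/def2-SVP. The structure shows a C5-C2 bond order of 0.56 at the transition state and a C7-O6 bond order of 0.29. C5-C2 has made 39% of its change in bond order, and C7-O6 has made 67% of its change in bond order. At the transition state, C7-O6 is further along than C5-C2.

What of the remaining bonds in the ring? The same structure shows a C5-C3 bond order of 1.23 at the transition state, a C4-C7 bond order of 1.41 and a C3-C4 bond order of 1.47. Inside the departing unit the calculation has an O6-C2 bond order of 1.50. Does the oxygen's charge respond? O6 carries a charge of -0.33 e on O6 at the reactant end of the path and then a charge of -0.43 e on O6 at the transition state.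

Where on the path does all this place the structure? The two breaking bonds have made 53% of their change in bond order on average. The blind forecast that the transition state would be central holds: this is a central transition state. Does anything interrupt the path? The path has a single stage.

Energies remain to be settled, and the level is M06-2X/def2-TZVP//B3LYP-D3(BJ)/def2-SVP in the gas phase and the energies are given in free energy (low modes after Grimme, 1 M), unless something else is named; a barrier is counted from the minimum at the reactant end of the path. What does the whole step deliver? For the overall change the calculation has a reaction energy in free energy (low modes after Grimme, 1 M) between the minima at the two ends of the path at M06-2X/def2-TZVP//B3LYP-D3(BJ)/def2-SVP in the gas phase that comes to -16.2 kcal/mol.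

Does a surrounding continuum matter for the barrier? Going from the gas phase to a conductor-like polarizable continuum model of acetonitrile at B3LYP-D3(BJ)/def2-SVP, in electronic energy, lowers the barrier, counted from the reactant at its lowest located minimum, by 1.1 kcal/mol. Going from the gas phase to a conductor-like polarizable continuum model of toluene at B3LYP-D3(BJ)/def2-SVP, in electronic energy, moves the barrier, counted from the reactant at its lowest located minimum, by 0.5 kcal/mol, which counts as about the same.

How high is the barrier itself, and how much does the answer depend on the method? Keeping the structures of the saddle point and of the minima on both sides as B3LYP-D3(BJ)/def2-SVP gave them, the barrier in free energy (low modes after Grimme, 1 M) above the minimum at the reactant end of the path in the gas phase is 26.9 kcal/mol at B3LYP-D3(BJ)/def2-SVP, 34.4 kcal/mol at M06-2X/6-311+G(d,p), 32.1 kcal/mol at PBE0-D3(BJ)/def2-SVP, 34.5 kcal/mol at ωB97X-D/def2-SVP and 34.9 kcal/mol at M06-2X/def2-TZVP. The blind forecast of 28.0 kcal/mol for the barrier in free energy (low modes after Grimme, 1 M) above the minimum at the reactant end of the path at M06-2X/def2-TZVP//B3LYP-D3(BJ)/def2-SVP in the gas phase lies 6.9 kcal/mol under the calculated value.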